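Two bonds have to break in `O=[N+]([O-])c1ccc([C@@:5]2(C(F)(F)F)[CH2:2][C:6](=O)[O:4]2)cc1>>O=[C:6]=[O:4].O=[N+]([O-])c1ccc([C:5](C(F)(F)F)=[CH2:2])cc1`: C2-C6 and C5-O4. I read the structures now. The reactant holds a four-membered ring of C5, C2, C6 and O4. C5 carries the trifluoromethyl group and the nitrophenyl ring. C2 is a methylene carbon. C6 carries the carbonyl oxygen. I cut C2-C6 and C5-O4, and the ring comes apart into two molecules. C6 leaves with O4 and the carbonyl oxygen, and O4-C6 rises to a double bond. C2 stays with C5, and C2-C5 rises to a double bond. The step drawn here, read from left to right, is a loss of carbon dioxide from a beta-lactone ([2+2] cycloreversion to an alkene).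

That settles the structures. I move on to the energy. The saddle point and the minima on both sides were optimised at B3LYP-D3(BJ)/def2-SVP. I hold those structures fixed. The other levels are single points on them: B3LYP-D3(BJ)/def2-TZVP, then PBE0-D3(BJ)/def2-SVP, then ωB97X-D/def2-TZVP. How high is the barrier at each level? How far apart do the levels put it? And what becomes of the reaction energy? I leave these open until the numbers are down.

Energies are given in electronic energy at B3LYP-D3(BJ)/def2-SVP in the gas phase, unless something else is named, and a barrier is counted from the reactant at its lowest located minimum.

I begin with the change of basis set alone. Going from B3LYP-D3(BJ)/def2-SVP to B3LYP-D3(BJ)/def2-TZVP//B3LYP-D3(BJ)/def2-SVP, in electronic energy in the gas phase, lowers the barrier, counted from the reactant at its lowest located minimum, by 3.0 kcal/mol. Next comes a different functional on the same basis set. Going from B3LYP-D3(BJ)/def2-SVP to PBE0-D3(BJ)/def2-SVP//B3LYP-D3(BJ)/def2-SVP, in electronic energy in the gas phase, raises the barrier, counted from the reactant at its lowest located minimum, by 5.7 kcal/mol. The last level changes both functional and basis set. Going from B3LYP-D3(BJ)/def2-SVP to ωB97X-D/def2-TZVP//B3LYP-D3(BJ)/def2-SVP, in electronic energy in the gas phase, raises the barrier, counted from the reactant at its lowest located minimum, by 6.6 kcal/mol.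

Now I write down the barriers themselves, in the same order, beginning from the level of the geometries. With the saddle point and the minima on both sides kept as optimised at B3LYP-D3(BJ)/def2-SVP, the barrier in electronic energy above the reactant at its lowest located minimum in the gas phase comes to 39.8 kcal/mol at B3LYP-D3(BJ)/def2-SVP, 36.8 kcal/mol at B3LYP-D3(BJ)/def2-TZVP, 45.5 kcal/mol at PBE0-D3(BJ)/def2-SVP and 46.5 kcal/mol at ωB97X-D/def2-TZVP.

Now the two sides of the reaction: the reactant, and carbon dioxide with the alkene. I start where the geometries were found, and the calculation gives a -11.0 kcal/mol reaction energy in electronic energy between the separate, relaxed molecules of the two sides at B3LYP-D3(BJ)/def2-SVP in the gas phase. For the change of basis set I note a -17.5 kcal/mol reaction energy in electronic energy between the separate, relaxed molecules of the two sides at B3LYP-D3(BJ)/def2-TZVP//B3LYP-D3(BJ)/def2-SVP in the gas phase. Next on my page stands a -3.9 kcal/mol reaction energy in electronic energy between the separate, relaxed molecules of the two sides at PBE0-D3(BJ)/def2-SVP//B3LYP-D3(BJ)/def2-SVP in the gas phase. Last I write down a -12.0 kcal/mol reaction energy in electronic energy between the separate, relaxed molecules of the two sides at ωB97X-D/def2-TZVP//B3LYP-D3(BJ)/def2-SVP in the gas phase.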